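`[CH:4]#[N+:8][CH2-:5].C[C:6]#[C:1]c1ccccn1`

The bonds to make are C4-C6 and C5-C1, in `[CH:4]#[N+:8][CH2-:5].C[C:6]#[C:1]c1ccccn1>>C[C:6]1=[C:1](c2ccccn2)[CH2:5][N:8]=[CH:4]1`. The step drawn here, read from left to right, is a 1,3-dipolar cycloaddition of a nitrile ylide to an alkyne. On the left stands the nitrile ylide `[CH:4]#[N+:8][CH2-:5]`, a chain of three heavy atoms. C4 is a carbon with one hydrogen, joined by a triple bond to N8, and N8 carries the positive charge. N8 is also joined to C5, a methylene end that carries the negative charge. Its partner is the alkyne `C[C:6]#[C:1]c1ccccn1`, in which C6 and C1 share the triple bond. C6 carries a methyl group, and C1 carries a pyridine ring, attached through the ring carbon next to the ring nitrogen. On the right stands `C[C:6]1=[C:1](c2ccccn2)[CH2:5][N:8]=[CH:4]1`, which carries no formal charges. It is a five-membered ring with one nitrogen in it. The new bond C4-C6 ties the ylide's carbon end to the methyl-bearing alkyne carbon, and the new bond C5-C1 ties the methylene end to the pyridine-bearing one. No pair of atoms bonded on the left is parted on the right. C6 and C1 are joined by a double bond in the product, and C4 and N8 are joined by a double bond there too.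

The energies are electronic, in the gas phase; reaction energies are differences between the separate, relaxed molecules of the two sides; one set of geometries, optimised at B3LYP-D3(BJ)/def2-SVP, serves both levels. From B3LYP/def2-SVP to B3LYP-D3(BJ)/def2-SVP this step's reaction energy goes from -86.1 kcal/mol to -93.6 kcal/mol; the shift is -7.5 kcal/mol. In this class, with 296 steps counted, the median shift is -7.3 kcal/mol and eight of ten fall between -9.4 kcal/mol and -5.8 kcal/mol; this step is among those counted and lies inside that span. As to a further step of the class, its reaction energy at B3LYP/def2-SVP less 7.3 kcal/mol stands for the one at B3LYP-D3(BJ)/def2-SVP, allowing 2.1 kcal/mol (how far the span above reaches from its median); what the margin covers is the shift's spread among the counted steps, not the error of either level. Applied to this step, the rule turns -86.1 kcal/mol into -93.4 kcal/mol (less 7.3 kcal/mol); the value computed at B3LYP-D3(BJ)/def2-SVP is -93.6 kcal/mol, a gap of 0.2 kcal/mol, inside the margin.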